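The forecaster could see the two drawn structures, the bonds that change, the method and the medium; it could see no energy, no distance and no bond order. The open chain is `C/[N:9]=[C:8](N)/[C:2](C)=[CH:4]\O`, and the ring is `C[N:9]1[C:8](N)=[C:2](C)[CH:4]1O`. In the chain N9 is doubly bonded to C8, C8 is singly bonded to C2, and C2 is doubly bonded to C4. N9 bears a methyl group, C8 an amino group, C2 a methyl group and C4 a hydroxyl group. In the product N9 and C4 are joined, so a ring of four atoms closes. The bond C4-N9 forms. C8-N9 drops to a single bond, C2-C4 drops to a single bond, and C8-C2 rises to a double bond.

The forecaster reasoned that this is an electrocyclic closure of a conjugated chain of four atoms with four electrons. It reasoned that the two ends would have to twist in the same sense as they approach. The forecaster held that conjugation would be given up on closing a small ring, and that the new single bond would pay back only part of the cost. The closure was therefore expected to cost energy. From this the forecaster inferred that the transition state should look like the ring, and that the forming bond should already be fairly short there. On the height of the barrier the forecaster argued that the amino and hydroxyl groups would push electrons toward both ends of the chain. It reasoned that this push should give the transition state some separation of charge, and that the twisting should then come cheaper than in an unsubstituted chain. The methyl groups were expected to add little.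

The geometry comes next. In the calculation the path has a single stage, and the reacting atoms form a ring of four atoms at the saddle point, which has a single imaginary frequency of 463i cm-1. The new bond appears there as C4-N9 measuring 2.12 Å at the transition state, and the ring minimum has C4-N9 measuring 1.53 Å at the product end of the path. For what follows, by bond order is meant the Wiberg bond order in the IAO basis, by charge the IAO charge, at B3LYP-D3(BJ)/def2-SVP. The calculation gives a C4-N9 bond order of 0.44 at the transition state, and C4-N9 has covered 46% of the way to its product bond order. Around the rest of the ring it gives a C2-C4 bond order of 1.28, a C8-C2 bond order of 1.32 and a C8-N9 bond order of 1.37. How is the charge spread over the two ends? The calculation finds C4 with a charge of 0.08 e at the reactant end of the path and N9 with a charge of -0.36 e. At the saddle point it finds C4 with a charge of 0.20 e at the transition state and N9 with a charge of -0.36 e.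

The question of the energies remains, and a convention is needed: what follows is electronic energy at M06-2X/def2-TZVP on geometries from B3LYP-D3(BJ)/def2-SVP in the gas phase wherever nothing else is named, with each barrier counted from the minimum at the reactant end of the path. Across the three methods, on this one geometry the barrier in electronic energy above the minimum at the reactant end of the path in the gas phase comes to 41.3 kcal/mol at B3LYP-D3(BJ)/def2-SVP, 43.9 kcal/mol at ωB97M-V/def2-TZVP and 45.9 kcal/mol at M06-2X/def2-TZVP. For the closure as a whole the calculation gives a reaction energy of 14.0 kcal/mol in electronic energy between the minima at the two ends of the path at M06-2X/def2-TZVP//B3LYP-D3(BJ)/def2-SVP in the gas phase.

The guesses can now be taken one by one. On the length of the forming bond: the blind forecast of 2.02 Å for C4-N9 at the transition state came out 0.10 Å too short, which counts as a hit. On the place of the saddle point along the path: the blind forecast that the transition state would be late does not hold: the transition state is central. On the height of the climb: the blind forecast of 38.0 kcal/mol for the barrier in electronic energy above the minimum at the reactant end of the path at M06-2X/def2-TZVP//B3LYP-D3(BJ)/def2-SVP in the gas phase came out 7.9 kcal/mol too low.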